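How high is the barrier when rhodium closes a ring onto a thiophene carbon? `[Rh+2:2]<-1<-2<-3<-4([O:1]C(=[O:6])C)(<-[cH]5[cH]1[cH]4[cH-]2[cH]35)<-[n:5]1c([NH:3]N2C(C=C(C2=O)C)=O)c(-c2nnn(C)n2)cnc1-c1[cH:7]ccs1>>[Rh+2:2]<-1<-2<-3<-45(<-[cH]6[cH]1[cH]4[cH-]2[cH]63)(<-[n:5]1c([NH:3]N2C(=O)C(C)=CC2=O)c(cnc1-c1scc[c:7]15)-c1nnn(C)n1)<-[O:1]=C(C)[OH:6]` The step is a carbon-hydrogen cleavage at rhodium in which a bound carboxylate takes the hydrogen. As drawn, Rh2-C7 and H7-O6 form, and C7-H7 breaks. The source of both geometries and energies is OrbMol v2, which is a neural network potential. At the start Rh2 bears cyclopentadienyl and acetate. The pyrimidine nitrogen N5 also lends electrons to Rh2, a thiophene ring on the pyrimidine carries C7, and a methyltetrazole and an amine nitrogen bearing H3 and an imide ring sit on the same pyrimidine. At the start C7 touches Rh2, although the drawing gives no bond. The whole is a singly charged cation, treated without a counterion. The start is the form with one carboxylate arm free, and the cost of reaching it from the chelate is left out.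

Working from the drawing, the type of step and a note on the start, with no number in view, the forecaster judged the unsubstituted ring a weaker donor than a permethylated one, which left the cationic metal electrophilic enough to attack C7. It saw N5 already holding the metal, the thienyl ring placed to complete a metallacycle, and the free oxygen O6 of the acetate within compact reach of H7. With C7 already touching the metal, it read the start as pre-organised, with little left to do beyond turning the thiophene into the chelate plane, and it therefore looked for a small barrier. An acidic thiophene hydrogen and an electron-poor pyrimidine seemed to help, with ring strain perhaps taking a little back. The saddle point, it reasoned, belonged to a concerted carboxylate-assisted proton transfer, with the metal-carbon bond almost made and H7 about midway to O6. For the end it weighed a strong metal-aryl bond and acetic acid held through O1 against the lost metal-acetate pairing, and it settled on a change slightly downhill.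

OrbMol v2 aims to copy ωB97M-V/def2-TZVPD, and a small network trained at that level on like steps corrected the electronic energies. Zero-point energy is missing from the electronic energies, while a hydrogen moves in this step. The measure is gas-phase electronic energy, from the starting form. The step costs a climb of 8.6 kcal/mol to the saddle point. A single starting conformer underlies the barrier. The guess for the barrier, 9.0 kcal/mol, lay 0.4 kcal/mol too high. The second minimum sits 8.8 kcal/mol below the first, which leaves a return barrier of 17.4 kcal/mol. For the end minus the start the forecast came to -2.0 kcal/mol, 6.8 kcal/mol too high.

At the transition state Rh2-C7 reads 2.18 Å; it is 2.45 Å before the step and 2.02 Å after the step. The forecast of 2.18 Å for Rh2-C7 in the transition structure met the computed value. C7-H7 goes from 1.08 Å before the step to 1.30 Å at the saddle. On C7-H7 at the saddle the forecaster said 1.33 Å, which is 0.03 Å too long. At the saddle point H7-O6 is 1.34 Å, after the step 0.98 Å, and the angle C7-H7-O6 is 171° in the transition state. Before the step Rh2-O1 is 2.05 Å, at the saddle point 2.08 Å, after the step 2.14 Å. Rh2-N5 keeps the value 2.12 Å from start to end. H3···O1 is 2.0 Å before the step, 2.0 Å in the transition structure and 2.5 Å after the step. The angle O1-Rh2-C7 measures 100° at the saddle. The angle N5-Rh2-C7 passes from 78° at the transition state to 79° after the step. Only this one step of the cycle was computed.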